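The bonds to be made and broken are named by the labels of `[H]/[N:7]=[C:6]1/[CH:5]=[C:3](N)N[C:2]1=C>>C=[C:2]1N[C:3]1(N)[CH:5]=[C:6]=[NH:7]`: C3-C2 forms and C2-C6 breaks. What is called its class here: steps of two public data sets, computed anew, whose bonds form, break and change in order between the same elements and in the same pattern as this one's. The reactant is a five-membered ring of C2, C3, C5, C6 and one nitrogen that carries a hydrogen and has no label. That ring nitrogen joins C2 to C3. C2 bears an exocyclic methylene group, drawn with a carbon-carbon double bond, and is singly bonded to C6. C3 bears an amino group and is doubly bonded to C5, which carries one hydrogen. C6 is singly bonded to C5 and to C2 and carries the exocyclic imine group, with C6-N7 drawn as a double bond and one hydrogen on N7. Neither C2 nor C6 bears a hydrogen. The methylene group, the amino group and the ring nitrogen stand beside the reacting atoms, and none of their bonds is among those that change. Besides the bond made and the bond broken, C3-C5 drops to a single bond and C6-C5 rises to a double bond, while C6-N7 is drawn double on both sides of the reaction. At the saddle point four of the five labelled atoms, C2, C3, C5 and C6, form a four-membered ring, and C6-N7 lies outside it. The product holds a new three-membered ring of C2, C3 and the ring nitrogen. C2 keeps its methylene group, and C3 now bears the amino group and an open chain in which C6 is doubly bonded to both C5 and N7.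

The geometries come from B3LYP-D3(BJ)/def2-SVP; the barriers, electronic energies in the gas phase, count from the minimum at the reactant end of the path. From B3LYP/def2-SVP to B3LYP-D3(BJ)/def2-SVP this step's barrier goes from 90.6 kcal/mol to 91.7 kcal/mol: by +1.1 kcal/mol. Over 808 steps of the class, computed alike, that change has a median of -0.4 kcal/mol; its middle eight tenths run from -1.4 kcal/mol to +0.4 kcal/mol: this step lies over the upper end of that span. Between B3LYP/def2-SVP and B3LYP-D3(BJ)/def2-SVP the class's median move is small, -0.4 kcal/mol: on a next step of this class computed alike it is the allowance that counts: 1.0 kcal/mol around the barrier at B3LYP/def2-SVP with the median added, as in eight of ten or more of these steps. For this step the sum did not come within the allowance: 90.2 kcal/mol, 1.5 kcal/mol from its barrier at B3LYP-D3(BJ)/def2-SVP; with nothing added the two barriers lie 1.1 kcal/mol apart; this step is itself among the 808 steps counted.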